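Bonds to break in `C[C:2]1=[CH:7][C@H:3]2[O:5][C:10](=O)[C@:8]1(C(F)(F)F)[CH:11]=[CH:1]2>>O=[C:10]=[O:5].C[c:2]1[c:8](C(F)(F)F)[cH:11][cH:1][cH:3][cH:7]1`: C8-C10 and C3-O5, and no bond forms between atoms that start out unjoined. As drawn, from left to right, this step is a retro-Diels-Alder loss of carbon dioxide from the bicyclic adduct of a 2-pyrone and an alkyne. The reactant is a bicyclic lactone with C3 and C8 as bridgeheads, linked by three bridges of two atoms each: C7 and C2 with the double bond C2-C7, C1 and C11 with the double bond C11-C1, and the ester bridge of O5 and C10. Each pair of bridges closes a six-membered ring. C3 bears a hydrogen, C8 bears the trifluoromethyl group, C2 next to it bears a methyl group, and C10 is the carbonyl carbon with its exocyclic oxygen. Breaking C8-C10 and C3-O5 frees the ester bridge as carbon dioxide, and O5-C10 rises to a double bond. C8-C11, C8-C2, C1-C3 and C3-C7 gain double-bond character. New in the aromatic product is the benzene ring through C2, C8, C11, C1, C3 and C7, where C3 now bears its hydrogen and no oxygen, and C8 the trifluoromethyl group and no carbonyl carbon. Counted from the reactant at its lowest located minimum: electronic energies, gas phase, geometries from B3LYP-D3(BJ)/def2-SVP throughout. The barrier of this step: 14.2 kcal/mol at B3LYP-D3(BJ)/def2-SVP; 12.5 kcal/mol at B3LYP-D3(BJ)/def2-TZVP; the move, -1.7 kcal/mol. Eight of ten of the 357 steps of its class computed alike show a move between -2.0 kcal/mol and -1.3 kcal/mol, with a median of -1.6 kcal/mol: this step lies inside that span. Take the barrier at B3LYP-D3(BJ)/def2-SVP of a next step computed alike and add the median of its class; the barrier at B3LYP-D3(BJ)/def2-TZVP should lie within 0.4 kcal/mol of that: in the class itself that held for eight of ten or more of the steps. Taken as it is, this step's barrier at B3LYP-D3(BJ)/def2-SVP misses the one at B3LYP-D3(BJ)/def2-TZVP by 1.7 kcal/mol; with the median added it reads 12.6 kcal/mol and misses by 0.1 kcal/mol: within the allowance. This step is one of the 357 steps counted.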